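Let us begin with what the board shows before any number goes up on it. We draw the reaction as `Cc1ccc([N:3]=[N+:6]=[N-:4])cc1.C/[CH:7]=[CH:2]\CC#N>>Cc1ccc([N:3]2[N:6]=[N:4][C@H:7](C)[C@@H:2]2CC#N)cc1`. The azide `Cc1ccc([N:3]=[N+:6]=[N-:4])cc1` carries a 4-methylphenyl group on N3. The alkene `C/[CH:7]=[CH:2]\CC#N` has a methyl group on C7 and a cyanomethyl group on C2. N3-C2 and N4-C7 are the two new bonds, and they close a ring of five atoms. Now we make one change: the second azide is `C[Si](C)(C)[N:3]=[N+:6]=[N-:4]`, with a trimethylsilyl group on N3, and the alkene stays as it is. So the group we vary sits directly on an atom that gains a bond.

Here we bring in a forecaster who saw these structures and no numbers. The forecaster reasoned that the 4-methylphenyl azide would lose conjugation with its ring on bending. The forecaster argued that the trimethylsilyl azide would have no such conjugation to lose and would stay electron-rich at N3. It expected that N3 to pair well with C2, which the nearby cyano group would make slightly electrophilic. The forecaster concluded that the trimethylsilyl member would have the lower barrier by a clear margin.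

For all the energies we now write up, unless the sentence names something else, read every energy as electronic energy at ωB97M-V/def2-TZVP on geometries from B3LYP-D3(BJ)/def2-SVP in the gas phase and every barrier as measured from the separated molecules. On the direction of the effect, the blind forecast that the trimethylsilyl member would have the lower barrier does not hold: the barrier in electronic energy above the separated molecules at ωB97M-V/def2-TZVP//B3LYP-D3(BJ)/def2-SVP in the gas phase for the 4-methylphenyl member, 19.1 kcal/mol, is lower than that for the trimethylsilyl member, 21.6 kcal/mol. The blind forecast of 2.5 kcal/mol for the gap by which the trimethylsilyl member would lie below the other, both barriers taken in electronic energy above the separated molecules at ωB97M-V/def2-TZVP//B3LYP-D3(BJ)/def2-SVP in the gas phase, came out 5.0 kcal/mol too large. Set side by side, the barrier in electronic energy above the separated molecules at ωB97M-V/def2-TZVP//B3LYP-D3(BJ)/def2-SVP in the gas phase of the 4-methylphenyl member lies 2.5 kcal/mol below that of the trimethylsilyl member.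

Next we look at each member's transition state. The changed group stands on N3. The bond to ask about now is N3-C2. In the calculation, N3-C2 at the transition state of the trimethylsilyl member, 2.12 Å, is shorter than that bond at the transition state of the 4-methylphenyl member, 2.18 Å. Before we ask how far each bond has come, the bond orders are of Wiberg's kind, in the IAO basis, at B3LYP-D3(BJ)/def2-SVP. For this same bond, the share of its change in bond order that N3-C2 has made at the transition state of the trimethylsilyl member, 38%, is larger than that at the transition state of the 4-methylphenyl member, 32%. We turn to the other new bond, N4-C7. The optimised structures have N4-C7 at 2.05 Å at the transition state of the trimethylsilyl member and N4-C7 at 2.08 Å at the transition state of the 4-methylphenyl member. On its progress, the share of its change in bond order that N4-C7 has made at the transition state of the trimethylsilyl member, 42%, and that at the transition state of the 4-methylphenyl member, 40%, are about the same. As for where each saddle point sits along the path, the transition state of the 4-methylphenyl member is early, and the transition state of the trimethylsilyl member is central.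

Now the end of the step: the reaction energy in electronic energy between the separate, relaxed molecules of the two sides at ωB97M-V/def2-TZVP//B3LYP-D3(BJ)/def2-SVP in the gas phase for the 4-methylphenyl member, -31.9 kcal/mol, is lower than that for the trimethylsilyl member, -26.2 kcal/mol. A second pair of barriers belongs on the board too: the barrier in electronic energy above the separated molecules at B3LYP-D3(BJ)/def2-SVP in the gas phase for the 4-methylphenyl member, 12.4 kcal/mol, is lower than that for the trimethylsilyl member, 14.8 kcal/mol.

Does the N3-C2 distance at the transition state go along with the barrier here?

In this pair the lower barrier in electronic energy above the separated molecules at ωB97M-V/def2-TZVP//B3LYP-D3(BJ)/def2-SVP in the gas phase goes with the longer N3-C2 distance at the transition state.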